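In the reaction as drawn, `C[C:2]1(C)[CH:6]=[CH:4][C:3](C2CCC2)=[CH:5][S:8]1>>C[C:2](C)=[CH:6]/[CH:4]=[C:3](/C1CCC1)[CH:5]=[S:8]`, two methyl groups sit on C2 and a cyclobutyl group sits on C3. As drawn, from left to right, this step is a six-electron ring opening of a 2H-thiopyran, in which the bond from sulfur to the saturated ring carbon breaks, to an open-chain thiocarbonyl compound with a cis middle double bond.

The reactant is a six-membered ring of five carbons and one sulfur. Within it, C2 is bonded to S8 and C6 and carries no hydrogen, while S8 has C5 as its other neighbour. C6, C4 and C5 each carry one hydrogen, and C3 carries none. The drawn ring has its two double bonds at C6-C4 and C3-C5, with C4-C3 as the single bond between them. The product is an open chain of six heavy atoms, in the sequence C2, C6, C4, C3, C5, S8, with sulfur at one end and the dimethyl-bearing carbon at the other. S8-C2 breaks, and this is the one bond that is gone; no new connection appears between atoms that were apart. S8-C5 rises to a double bond, which leaves S8 with a single neighbour. C2-C6 rises to a double bond, and C4-C3 does likewise. C6-C4 drops to a single bond, and C3-C5 drops to a single bond. The cyclobutyl-bearing C3 now lies between the double bond to C4 and the single bond to C5.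

The comparison is of electronic energies in the gas phase; the two levels differ in how the energy is computed, not in the structures: the geometries are those of B3LYP-D3(BJ)/def2-SVP; by reaction energy is meant the difference between the reactant and the product, each at its lowest located minimum. This step's reaction energy is 15.1 kcal/mol at M06-2X/def2-TZVP and 17.2 kcal/mol at ωB97M-V/def2-TZVP: the reaction energy shifts by +2.1 kcal/mol. Among the 290 steps counted for this class, the shift has its median at +1.4 kcal/mol; +0.8 kcal/mol to +1.7 kcal/mol holds eight of ten; this step is among those counted and lies over that span. On a further step of the class, add 1.4 kcal/mol to the value at M06-2X/def2-TZVP, and the result estimates that step's reaction energy at ωB97M-V/def2-TZVP, allowing 0.6 kcal/mol, as far as that span reaches from the median; the margin tells how well the one level can stand in for the other in this class, not how accurate either is. For this step the rule yields 15.1 kcal/mol plus 1.4 kcal/mol, that is 16.5 kcal/mol; the calculation at ωB97M-V/def2-TZVP has 17.2 kcal/mol, 0.7 kcal/mol away, outside the margin.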